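Look first at the groups beside each amide nitrogen. In compound P, `c1c(ccc(Cl)c1)OC[C@@H]1CC[CH2:2][N:3]([C:5](=[O:1])[c:6]2cc(ccc2)-c2occc2)[CH2:4]1`, N3 sits in a piperidine ring between the methylene carbons C2 and C4, and the carbonyl carbon C5 carries O1 and C6 of a benzene ring that bears a furan. In compound Q, `C12(CC2)COC2([C@H]([CH2:10][N:8]([C:13](=[O:11])[c:9]3[n:7]n4c(C(F)(F)F)cc(C5CC5)cc4c3Cl)[CH2:12]C2)O)OC1`, N8 also sits in a piperidine ring, between the methylene carbons C10 and C12, and the carbonyl carbon C13 carries O11 and C9 of a fused aromatic ring pair. Each shows a rotation about the carbon-nitrogen bond in a tertiary amide. What is alike at the axis? You find a carbonyl carbon joined to a ring nitrogen, and two ring methylene carbons on that nitrogen. What differs? C6 has two ring carbons as neighbours, whereas C9 has N7 on one side and a chlorine-bearing carbon on the other. Both energies and geometries were obtained with a neural network potential, OrbMol v2. Where does the oxygen begin in the first drawing? The side of O1 of compound P is held by C4 at the outset and by C2 at the finish. The potential imitates ωB97M-V in def2-TZVPD. Now follow the axis. At the top C5-N3 of compound P comes to 1.44 Å; it is 1.36 Å at the outset and 1.37 Å at the finish. The group joined through C5-C6 of compound P turns as well. Gas-phase electronic energy is meant, measured from the starting form. On that scale you pay a barrier of 13.6 kcal/mol for compound P. A single starting conformer stands behind each barrier. The second minimum of compound P sits 2.0 kcal/mol above the first. Turn to the second drawing. The side of O11 of compound Q is held by C10 at the outset and by C12 at the finish. The torsion O11-C13-N8-C12 of compound Q moves from about 180° through 64° at the top to about 5°. The torsion angle O11-C13-N8-C10 of compound Q moves from about -15° through -66° at the top to about -175°. At the top C10 and C12 of compound Q straddle the carbonyl plane and lean toward O11. What does the axis do? C13-N8 of compound Q is 1.35 Å at the outset, 1.42 Å at the top and 1.35 Å at the finish. And the nitrogen? The total of the bond angles around N8 of compound Q moves from 358° through about 340° at the top to 360°. The group joined through C13-C9 of compound Q turns as well. The tilt about C13-C9, counted from flat, of compound Q is about 65° at the outset, about 5° at the top and about 60° at the finish. The energy profile gives a barrier of 19.2 kcal/mol for compound Q, paired with 16.9 kcal/mol for the reverse step of compound Q. The second minimum of compound Q sits 2.3 kcal/mol above the first. Each molecule has a single located saddle point here, and others may exist. Which molecule gets over at the cheaper price? Compound P passes over a barrier 5.6 kcal/mol lower than that of compound Q. Does the axis alone account for that gap? These molecules differ in more than the groups beside the axis.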